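The reaction as drawn is `C[C-:6](O)/[NH+:5]=[CH:4]\N.C[CH3:8]>>C[CH:6](O)[NH:5][CH:4](N)[CH2:8]C`. One partner, `C[C-:6](O)/[NH+:5]=[CH:4]\N`, has C6 at one end of a three-atom chain. C6 carries a methyl group, a hydroxyl group and the negative formal charge, and it is bonded to N5. N5 carries one hydrogen, the positive formal charge and a double bond to C4. C4 carries one hydrogen and an amino group. The other partner, `C[CH3:8]`, is ethane: C8 carries a methyl group and three hydrogens, and one of those hydrogens is H8.

In the product, `C[CH:6](O)[NH:5][CH:4](N)[CH2:8]C`, no formal charge remains. C6 now carries the former H8 beside its methyl and hydroxyl groups. C4 now carries C8 beside its amino group, and C8 keeps its methyl group and two hydrogens. Two bonds form, C6-H8 and C4-C8, and C8-H8 breaks. C6 and C4 are both bonded to N5, so the two new bonds lie on either side of that nitrogen, and H8 and C8 both end up on this chain.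

Two conventions are needed to follow the path. The level is B3LYP-D3(BJ)/def2-SVP in the gas phase and the energies are given in electronic energy, unless something else is named; a barrier is counted from the complex of the two partners. By bond order is meant the Wiberg bond order in the IAO basis, by charge the IAO charge.

The bonds to look at are C6-H8, C4-C8 and C8-H8. 1% into the stretch of the path in which the bonds change, the electronic energy at B3LYP-D3(BJ)/def2-SVP in the gas phase stands at 13.5 kcal/mol above the complex of the two partners; C6-H8 is 1.92 Å long (bond order 0.06), C4-C8 is 2.86 Å long (0.03), C8-H8 is 1.10 Å long (0.90).

Where does the transition state lie? The transition state comes at 34% of the stretch of the path in which the bonds change. Judged by how far the bond changes have come, the transition state is central.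

How do C6-H8, C4-C8 and C8-H8 stand at that place? 34% into the stretch of the path in which the bonds change, the electronic energy at B3LYP-D3(BJ)/def2-SVP in the gas phase stands at 33.0 kcal/mol above the complex of the two partners; C6-H8 is 1.34 Å long (bond order 0.50), C4-C8 is 2.61 Å long (0.31), C8-H8 is 1.46 Å long (0.44).

How high is the barrier of this step? The calculation gives a 33.0 kcal/mol barrier in electronic energy above the complex of the two partners at B3LYP-D3(BJ)/def2-SVP in the gas phase. Beside it stands a 33.0 kcal/mol barrier in electronic energy above the complex of the two partners at ωB97M-V/def2-TZVP//B3LYP-D3(BJ)/def2-SVP in the gas phase.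

Which of the two new bonds, C6-H8 or C4-C8, has come further at the transition state? At the transition state, C6-H8 is further along than C4-C8. Along the path the bonds change in one stage.

The bond to look at next is C4-C8, with C8-H8 beside it. 96% into the stretch of the path in which the bonds change, the electronic energy at B3LYP-D3(BJ)/def2-SVP in the gas phase stands at 11.4 kcal/mol below the complex of the two partners; C6-H8 is 1.08 Å long (bond order 0.90), C4-C8 is 1.98 Å long (0.85), C8-H8 is 2.04 Å long (0.02).

At 96% of that stretch the path is not yet at its end: the energy there lies 36.9 kcal/mol above the minimum at the product end of the path. The step as a whole has a reaction energy in electronic energy between the minima at the two ends of the path at B3LYP-D3(BJ)/def2-SVP in the gas phase that comes to -48.3 kcal/mol. This step's reaction energy is better taken from ωB97M-V/def2-TZVP, which on the same geometries gives -59.0 kcal/mol.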